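`C#[C:6][O:5]C/[C:4](O)=[C:1](/C)O`

Which of C1-C6, C4-O5 and O5-C6 are made and which are broken in `C#[C:6][O:5]C/[C:4](O)=[C:1](/C)O>>C#[C:6][C@@:1](C)(O)[C@@:4]1(O)C[O:5]1`? Sorted by what happens to the bonds, this step stands with steps that start from one molecule, from a public data set, recomputed alike, in which likewise a carbon-carbon bond forms, a carbon-oxygen bond forms, a carbon-oxygen bond breaks and a carbon-carbon double bond becomes a single bond. Of a structure only the changing bonds, and which of them have an atom in common, decide on membership; 10 non-hydrogen atoms is the largest member's size.

What does the reactant carry at these atoms? It is one open-chain molecule built around the carbon-carbon double bond C4-C1, and each of these two carbons bears a hydroxyl group. C1 also bears a methyl group. C4 also bears a methylene group, and that methylene carbon carries O5. O5 is an ether oxygen whose other neighbour is C6, and C6 is the inner carbon of a terminal carbon-carbon triple bond.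

Which bonds change? C1-C6 and C4-O5 are the new bonds, O5-C6 breaks, and C4-C1 drops to a single bond. The ethynyl group leaves O5 and ends up on C1. At the saddle point the reacting atoms C1, C4, O5 and C6 form a ring of four atoms.

What is new in the product? A three-membered epoxide ring closes through C4, O5 and the methylene carbon. C4 is now a ring carbon that bears a hydroxyl group and is bonded to C1. C1 now bears the ethynyl group through C6, beside its methyl and hydroxyl groups. Both C1 and C4 are drawn as stereocentres.

On geometries from B3LYP-D3(BJ)/def2-SVP throughout: electronic energies in the gas phase, with barriers from the minimum at the reactant end of the path. Between B3LYP-D3(BJ)/def2-SVP and ωB97M-V/def2-TZVP this step's barrier moves by -1.8 kcal/mol: from 58.6 kcal/mol to 56.8 kcal/mol. That move has a median of +0.1 kcal/mol in its class (125 steps computed alike) and runs from -1.9 kcal/mol to +3.1 kcal/mol in eight of ten: this step lies inside that span. A small median move, +0.1 kcal/mol: the allowance is what to mind; what carries over to a next step computed alike is the barrier at B3LYP-D3(BJ)/def2-SVP plus the class's median, with an allowance of 3.0 kcal/mol, as an estimate of the barrier at ωB97M-V/def2-TZVP: eight of ten or more of the counted steps lay inside. Taken as it is, this step's barrier at B3LYP-D3(BJ)/def2-SVP misses the one at ωB97M-V/def2-TZVP by 1.8 kcal/mol; the class's median added gives a sum of 58.7 kcal/mol, 1.9 kcal/mol away: within the allowance; for this one step adding the median widens the miss. This step is itself among the 125 steps counted.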